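Note to self on what "the barrier" means for one saddle point. Start with the atoms that react. In `c1ccc([N-:6][N+:7]#[CH:9])cc1` the phenyl ring sits on N6, N6 is joined to N7, and N7 is drawn with a triple bond to C9, which carries one hydrogen. N6 bears the formal minus charge and N7 the formal plus charge. In `CC/[CH:4]=[CH:8]/C` the double bond runs between C4 and C8. C4 carries the ethyl group, C8 carries the methyl group, and each of the two also has one hydrogen.

The whole change as drawn is `c1ccc([N-:6][N+:7]#[CH:9])cc1.CC/[CH:4]=[CH:8]/C>>CC[C@@H:4]1[CH:9]=[N:7][N:6](c2ccccc2)[C@H:8]1C`. Two bonds form, C9-C4 and N6-C8. C4-C8 drops to a single bond. C9-N7 is drawn triple on the left and double on the right. The product has a five-membered ring of C4, C9, N7, N6 and C8, with the phenyl ring on N6, the methyl group on C8 and the ethyl group on C4.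

The step drawn here, read from left to right, is a 1,3-dipolar cycloaddition of a nitrile imine to an alkene.

That much comes from the drawing. What it leaves open is the number, and several numbers, all correct, can be quoted for one saddle point. From where is the barrier counted: from the separated molecules, or from the complex they form? How far apart do those two zeros lie? And how much does the figure move when other levels are applied to the same structures?

For the baseline, the level is ωB97M-V/def2-TZVP//B3LYP-D3(BJ)/def2-SVP in the gas phase, the energies are given in electronic energy and a barrier is counted from the separated molecules, unless something else is named. The climb comes out as a 7.9 kcal/mol barrier above the separated molecules, in electronic energy at ωB97M-V/def2-TZVP//B3LYP-D3(BJ)/def2-SVP in the gas phase. The complex is a starting point of its own, and the calculation has a 12.7 kcal/mol barrier above the complex of the two partners, in electronic energy at ωB97M-V/def2-TZVP//B3LYP-D3(BJ)/def2-SVP in the gas phase.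

The two zeros can also be laid side by side at the level of the geometry itself. Counted from the complex of the two partners the barrier in electronic energy at B3LYP-D3(BJ)/def2-SVP in the gas phase is 6.0 kcal/mol higher than counted from the separated molecules. The depth of the complex is no sharp number here: in a double-zeta basis close partners borrow each other's basis functions, and that lowers both the complex and the transition state by a few kcal/mol against the separated molecules.

Now keep the saddle point and the minima on both sides fixed, and change only the level. Level after level on the same structures (the saddle point and the minima on both sides, from B3LYP-D3(BJ)/def2-SVP), the barrier in electronic energy above the separated molecules in the gas phase reads 4.0 kcal/mol at B3LYP-D3(BJ)/def2-SVP, 7.1 kcal/mol at M06-2X/6-311+G(d,p), 5.6 kcal/mol at PBE0-D3(BJ)/def2-TZVP, 9.2 kcal/mol at ωB97X-D/def2-TZVP and 7.9 kcal/mol at ωB97M-V/def2-TZVP.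

Each level can also be held against the one that made the geometries. Taking them one at a time, in electronic energy in the gas phase, the change from B3LYP-D3(BJ)/def2-SVP to M06-2X/6-311+G(d,p)//B3LYP-D3(BJ)/def2-SVP raises the barrier, counted from the separated molecules, by 3.1 kcal/mol. Next, in electronic energy in the gas phase, the change from B3LYP-D3(BJ)/def2-SVP to PBE0-D3(BJ)/def2-TZVP//B3LYP-D3(BJ)/def2-SVP raises the barrier, counted from the separated molecules, by 1.6 kcal/mol. Finally, in electronic energy in the gas phase, the change from B3LYP-D3(BJ)/def2-SVP to ωB97X-D/def2-TZVP//B3LYP-D3(BJ)/def2-SVP raises the barrier, counted from the separated molecules, by 5.2 kcal/mol.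

Where does the step lead, once the ring has closed? The step has a reaction energy of -64.1 kcal/mol between the minima at the two ends of the path, in electronic energy at ωB97M-V/def2-TZVP//B3LYP-D3(BJ)/def2-SVP in the gas phase. The step shows a reaction energy of -58.1 kcal/mol between the minima at the two ends of the path, in electronic energy at B3LYP-D3(BJ)/def2-SVP in the gas phase.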